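`O=C1CC[N+:9](=[CH2:4])[N-:5]1.C1CC1[CH:1]=[CH2:3]>>O=C1CC[N:9]2[CH2:4][C@@H:1](C3CC3)[CH2:3][N:5]12`

`O=C1CC[N+:9](=[CH2:4])[N-:5]1.C=CC[CH:1]=[CH2:3]>>C=CC[C@@H:1]1[CH2:4][N:9]2CCC(=O)[N:5]2[CH2:3]1`

Each of the two reactions drawn here, read from left to right, is a 1,3-dipolar cycloaddition of an azomethine imine to an alkene.

The cyclopropyl member and the allyl member differ in a single group, the one on C1 of the alkene. In the cyclopropyl member that group is a three-membered carbon ring, joined to C1 through one of its ring carbons. In the allyl member it is a methylene carbon bearing a terminal carbon-carbon double bond of its own, which stands unchanged in the product. The other partner is the same azomethine imine in both: a five-membered ring of two adjacent nitrogen atoms, two methylene carbons and a carbonyl carbon. N9 carries the positive formal charge and a double bond to the exocyclic methylene carbon C4; N5, bonded to the carbonyl carbon, carries the negative formal charge. In each alkene, C1 is doubly bonded to the terminal methylene carbon C3. Two bonds form, C4-C1 and N5-C3, and none breaks as drawn. C4-N9 drops to a single bond, and C1-C3 drops to a single bond. The varied group sits directly on a reacting atom, C1, and stays attached there. Each product is neutral and holds two five-membered rings that share a pair of nitrogen atoms, one ring bearing the carbonyl group. The new ring runs through N9, C4, C1, C3 and N5.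

For either member a barrier is the height above the separated molecules; a gap is called only where it is larger than 1.0 kcal/mol; all barriers here come from one level, B3LYP-D3(BJ)/def2-SVP, in the gas phase; the geometries come from B3LYP-D3(BJ)/def2-SVP for both kinds of energy, the harmonic frequencies from the same level; the free energies are for 298.15 K, each molecule taken as an ideal gas at 1 atm; two freely moving molecules have become one body at the saddle point, which trades translation and rotation for vibration, and the free energy counts this trade where the electronic energy does not.

The cyclopropyl member comes to a barrier of 7.6 kcal/mol in electronic energy, the allyl member to one of 6.3 kcal/mol; the gap is 1.3 kcal/mol, and the lower barrier is the allyl member's.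

The cyclopropyl member's barrier stands at 23.1 kcal/mol and the allyl member's at 21.0 kcal/mol in free energy: the allyl member has the lower barrier, by 2.1 kcal/mol.

Between electronic energy and free energy the two barriers move by +15.5 kcal/mol (the cyclopropyl member) and +14.7 kcal/mol (the allyl member); taken as the allyl member's barrier less the cyclopropyl member's, the gap is -1.3 kcal/mol in electronic energy and -2.1 kcal/mol in free energy, a move of 0.8 kcal/mol.

Taking the counted pairs of the class together, 66 pairs of 96 reactions, 15.1 kcal/mol is the median size of a barrier's move and 0.5 kcal/mol that of a gap's; eight of ten gaps move by 1.0 kcal/mol or less; among the 42 pairs with a called gap in electronic energy the order is the same in free energy for 38, the other way round for none and too close to call for 4; this pair is one of those counted.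

With a further pair of the class in view, the estimate of the gap in free energy is the gap in electronic energy, to within 1.0 kcal/mol in eight cases of ten; a barrier by itself moves by 15.1 kcal/mol in the median, at least twice as far as a gap (0.5 kcal/mol); how true the harmonic treatment is lies outside these numbers.

With 0.8 kcal/mol, the move of this pair's gap lies within the allowance of 1.0 kcal/mol; the allyl member has the lower barrier in electronic energy and in free energy alike: the order holds.

How often such an estimate holds was counted on some computed cases of the class; for further cases it may hold less often.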